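Step to work through, bonds first: `O[CH-:7][NH+:6]=[C:1]1CC1.C[CH3:5]>>C[CH2:5][CH:7](O)[NH:6][CH:1]1CC1`. The steps classed with this one are steps that start from two molecules, taken from a public data set and computed anew; they share one pattern of bonds with it: a carbon-carbon bond forms, a carbon-hydrogen bond forms, a carbon-hydrogen bond breaks and a carbon-nitrogen double bond becomes a single bond. Membership goes by the changing bonds and by which of them share an atom, not by what else the molecules bear; the largest member has 10 non-hydrogen atoms.

Two bonds have to be made here, C7-C5 and C1-H5, and one has to be broken, C5-H5. H5 leaves C5 and goes to C1, and C5 bonds to C7. The nitrogen-containing molecule is a short open chain with a three-membered ring at one end. C7 carries a hydroxyl group, one hydrogen and the formal negative charge, and has a single bond to N6. N6 carries one hydrogen and the formal positive charge, and has a double bond to C1. C1 is a ring atom with no hydrogen, and its two ring neighbours are methylene carbons. The other molecule is ethane: C5 is one of its two methyl carbons, and H5 is one of the three hydrogens on C5. The two carbons that take up the fragments of ethane, C7 and C1, both stand on N6. In the product both formal charges are gone. C7 bears a new ethyl group beside its hydroxyl group, C1 bears the former H5 and a single bond to N6, and N6 is a neutral amine nitrogen with one hydrogen.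

Both barriers are electronic energies in the gas phase, counted from the separated molecules, on geometries from B3LYP-D3(BJ)/def2-SVP. From B3LYP-D3(BJ)/def2-SVP to ωB97M-V/def2-TZVP this step's barrier goes from 19.4 kcal/mol to 20.9 kcal/mol: by +1.5 kcal/mol. In its class, 78 steps computed alike, the same change comes to +3.1 kcal/mol in the median and to between +1.0 kcal/mol and +6.3 kcal/mol in eight of ten: this step lies inside that span. The class's median move, +3.1 kcal/mol, is smaller than the allowance, so it is the allowance that counts; what carries over to a next step computed alike is the barrier at B3LYP-D3(BJ)/def2-SVP plus the class's median, with an allowance of 3.2 kcal/mol, as an estimate of the barrier at ωB97M-V/def2-TZVP: eight of ten or more of the counted steps lay inside. With nothing added this step's barriers at B3LYP-D3(BJ)/def2-SVP and at ωB97M-V/def2-TZVP lie 1.5 kcal/mol apart; the class's median added gives a sum of 22.5 kcal/mol, 1.6 kcal/mol away: within the allowance; here the barrier at B3LYP-D3(BJ)/def2-SVP taken as it is lies nearer than the sum. This step is one of the 78 steps counted.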